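When `FC1=C[C@@H](c2ccccc2)N=NC1` gives up `N#N`, how wide is the gap between the barrier to the Z-alkene and the barrier to the E-alkene?

The starting ring has six members, with one carbon-carbon double bond and one nitrogen-nitrogen double bond. In the labelled drawing `F[C:8]1=[CH:5][C@@H:2](c2ccccc2)[N:9]=[N:1][CH2:4]1`, C2 carries the phenyl group and a hydrogen and is bonded to N9 and C5. N9 is doubly bonded to N1, and N1 is bonded to C4, a methylene carbon. C4 is bonded to C8, which bears the fluorine, and C8 is doubly bonded to C5.

The reaction takes the two nitrogen atoms out of this ring. C2-N9 breaks and C4-N1 breaks. C2-C5 rises to a double bond, C8-C4 rises to a double bond, N9-N1 rises to a triple bond, and C5-C8 drops to a single bond. N9 and N1 leave as one molecule, and the four carbons C4, C8, C5 and C2 stay bonded in that sequence as a diene.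

Both paths change these same bonds, and they go by the geometry of the product. In the Z-alkene, the phenyl group and C8 stand on the same side of C2-C5. In the E-alkene, they stand on opposite sides. The Z-alkene path is `F[C:8]1=[CH:5][C@@H:2](c2ccccc2)[N:9]=[N:1][CH2:4]1>>F[C:8](/[CH:5]=[CH:2]\c1ccccc1)=[CH2:4].[N:9]#[N:1]`, and the E-alkene path is `F[C:8]1=[CH:5][C@@H:2](c2ccccc2)[N:9]=[N:1][CH2:4]1>>F[C:8](/[CH:5]=[CH:2]/c1ccccc1)=[CH2:4].[N:9]#[N:1]`.

Three things stay open. How far have C2-N9 and C4-N1 stretched at each transition state? How high is each barrier? And where do the two transition states differ?

For any statement on how far a bond has changed, one convention applies: bond orders are Wiberg bond orders in the IAO basis, at B3LYP-D3(BJ)/def2-SVP.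

Start with the Z-alkene path. The calculation finds 1.90 Å for C2-N9 and 1.76 Å for C4-N1 at the Z-alkene transition state. Turning to the E-alkene path, the optimised structure has 1.88 Å for C2-N9 and 1.72 Å for C4-N1 at the E-alkene transition state. Where along the reaction do these two saddle points stand? The transition state is early in both paths.

Both paths begin at `FC1=C[C@@H](c2ccccc2)N=NC1`, and the question of height comes next. What follows is electronic energy at ωB97M-V/def2-TZVP on geometries from B3LYP-D3(BJ)/def2-SVP in the gas phase wherever nothing else is named, with each barrier counted from the reactant at its lowest located minimum. As for the two barriers, from the E-alkene path to the Z-alkene path the barrier in electronic energy above the reactant at its lowest located minimum at ωB97M-V/def2-TZVP//B3LYP-D3(BJ)/def2-SVP in the gas phase goes up by 2.9 kcal/mol, from 10.1 kcal/mol to 13.0 kcal/mol. The E-alkene path is favoured over the Z-alkene path, of the paths computed.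

The transition states can now be set side by side, one question at a time. How do the two paths compare in the stretch of C4-N1? C4-N1 at the E-alkene transition state, 1.72 Å, is shorter than that bond at the Z-alkene transition state, 1.76 Å. How evenly do the two carbon-nitrogen bonds break on each path? The synchronicity at the Z-alkene transition state, 0.88, is larger than that at the E-alkene transition state, 0.82. And what of the other measures at the saddle point? The two paths are about the same in the C2-N9 distance and the mean share of their change in bond order that the two breaking bonds have made, all at the transition state.

The product side is a separate question. How do the two dienes compare, each beside `N#N`? The reaction energy in electronic energy between the separate, relaxed molecules of the two sides at ωB97M-V/def2-TZVP//B3LYP-D3(BJ)/def2-SVP in the gas phase on the Z-alkene path, -37.6 kcal/mol, is higher than that on the E-alkene path, -42.8 kcal/mol.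

One question remains, on the level that supplied the geometries: what barriers does that level give on its own? The barrier in electronic energy above the reactant at its lowest located minimum at B3LYP-D3(BJ)/def2-SVP in the gas phase on the E-alkene path, 7.2 kcal/mol, is lower than that on the Z-alkene path, 9.1 kcal/mol.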